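Start with what the drawn reactant carries. In `F[C@@H:6]([O:3][CH:8]=[CH2:5])[CH:9]=[CH2:7]` the oxygen O3 joins two arms. One arm is a vinyl group, C8 bonded to O3 and doubly bonded to the methylene end C5. The other arm begins at C6, which bears the fluorine and a hydrogen, and continues through C9 to the methylene end C7. C6 is a stereocentre; the mirror-image form `F[C@H:6]([O:3][CH:8]=[CH2:5])[CH:9]=[CH2:7]` serves for two of the four paths, but the choice is arbitrary, as either enantiomer can take every path.

Which bonds must change? The whole reaction reads `F[C@@H:6]([O:3][CH:8]=[CH2:5])[CH:9]=[CH2:7]>>F/[CH:6]=[CH:9]/[CH2:7][CH2:5][CH:8]=[O:3]`. C5-C7 forms and O3-C6 breaks. C8-O3 rises to a double bond, giving an aldehyde, and C6-C9 rises to a double bond, giving a fluoroalkene. C5-C8 drops to a single bond, and C9-C7 drops to a single bond. The reacting atoms form a ring of six atoms at the transition state.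

Where is the fork? The bonds are the same in all four paths. The six-atom ring is a chair or a boat, and the new alkene comes out as `O=CCC/C=C/F` or as `O=CCC/C=C\F`. That gives the chair E-alkene path, the chair Z-alkene path, the boat E-alkene path and the boat Z-alkene path.

What would one expect from the structures alone? The forecaster reasoned that a chair would keep the two partial bonds staggered, whereas a boat would eclipse them. Nothing in the molecule was thought to help the boat, so both chair paths should have the smaller barriers. The forecaster pictured the fluorine on C6 as either turned outward, which would give the E alkene, or placed over the ring, which would give the Z alkene. It reasoned that fluorine is small, so the gap between the two should be slight, but the outward placement should still be the better one in chair and boat alike. The forecaster judged that the penalty of the boat would outweigh that of the fluorine.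

How do the four saddle points look? The optimised chair structures have lengths of 2.33 Å for C5-C7 and 1.91 Å for O3-C6 at the transition state of the chair E-alkene path and lengths of 2.32 Å for C5-C7 and 1.90 Å for O3-C6 at the transition state of the chair Z-alkene path. The boats come with lengths of 2.40 Å for C5-C7 and 1.98 Å for O3-C6 at the transition state of the boat E-alkene path and lengths of 2.35 Å for C5-C7 and 1.94 Å for O3-C6 at the transition state of the boat Z-alkene path.

How far have the two bonds come? Here by bond order is meant the Wiberg bond order in the IAO basis, at B3LYP-D3(BJ)/def2-SVP. In the chair with the E alkene, on average the two forming and breaking bonds stand at 45% of their change in bond order at the transition state of the chair E-alkene path, and at the transition state of the chair E-alkene path, O3-C6 is further along than C5-C7. For its Z partner, on average the two forming and breaking bonds stand at 45% of their change in bond order at the transition state of the chair Z-alkene path. Across the set, the transition state is central in all four paths.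

How high are the barriers? A word on the convention: barriers are counted from the reactant at its lowest located minimum; unless something else is named they are given in electronic energy, in the gas phase, at ωB97M-V/def2-TZVP//B3LYP-D3(BJ)/def2-SVP. On the sequence of the four, the blind forecast that the barriers would rise in the order the chair E-alkene path, the chair Z-alkene path, the boat E-alkene path and the boat Z-alkene path does not hold: in rising order of the barrier in electronic energy above the reactant at its lowest located minimum at ωB97M-V/def2-TZVP//B3LYP-D3(BJ)/def2-SVP in the gas phase: the chair Z-alkene path, 35.3 kcal/mol, and the chair E-alkene path, 36.1 kcal/mol, about the same; the boat Z-alkene path, 39.5 kcal/mol; the boat E-alkene path, 41.0 kcal/mol.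

What can be said of the two chairs? In the calculation, the barrier in electronic energy above the reactant at its lowest located minimum at ωB97M-V/def2-TZVP//B3LYP-D3(BJ)/def2-SVP in the gas phase of the chair E-alkene path and that of the chair Z-alkene path lie 0.8 kcal/mol apart, which counts as about the same. Accordingly, the chair Z-alkene path and the chair E-alkene path lie too close to name a winner.

What does the change of ring shape amount to for the Z alkene? Computed on the common zero, the barrier in electronic energy above the reactant at its lowest located minimum at ωB97M-V/def2-TZVP//B3LYP-D3(BJ)/def2-SVP in the gas phase of the boat Z-alkene path lies 4.2 kcal/mol above that of the chair Z-alkene path. The set as a whole spans a range of 5.7 kcal/mol between the lowest and the highest value of the barrier in electronic energy above the reactant at its lowest located minimum at ωB97M-V/def2-TZVP//B3LYP-D3(BJ)/def2-SVP in the gas phase in the series.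

How evenly do the bonds change? The four compare like this, in rising order of the synchronicity at the transition state: the boat E-alkene path, 0.65; the boat Z-alkene path, 0.71, and the chair E-alkene path, 0.71, and the chair Z-alkene path, 0.73, about the same.

Does the O3-C6 distance at the transition state go along with the barrier?

Among the four paths, in every pair that differs in both, the lower barrier in electronic energy above the reactant at its lowest located minimum at ωB97M-V/def2-TZVP//B3LYP-D3(BJ)/def2-SVP in the gas phase goes with the shorter O3-C6 distance at the transition state; in one further pair the barrier differs though that distance does not.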